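`Br[C:3]#[N+:9][O-:4].C[C:1]1=[CH:6]C1`

Two bonds have to be made in this reaction: C3-C6 forms and O4-C1 forms. None of the drawn bonds breaks; C3-N9 drops from a triple to a double bond, and C6-C1 drops from a double to a single bond. The atoms C3, N9 and O4 come from `Br[C:3]#[N+:9][O-:4]`, an unbranched chain in which a bromine atom sits on C3, C3 is triply bonded to N9, and N9 is singly bonded to O4. N9 carries a formal positive charge and O4 a formal negative charge. The partner is `C[C:1]1=[CH:6]C1`, a three-membered ring of carbon atoms with its double bond between C1 and C6. C1 bears a methyl group and C6 bears one hydrogen atom. The third ring atom carries no label; it is a methylene group bonded to both C1 and C6. The whole change is drawn as `Br[C:3]#[N+:9][O-:4].C[C:1]1=[CH:6]C1>>C[C@:1]12C[C@H:6]1[C:3](Br)=[N:9][O:4]2`. The two ends of the chain, C3 and O4, each bond to one end of the double bond, C6 and C1 respectively, so the atoms C3, N9, O4, C1 and C6 close a ring of five atoms. The product is `C[C@:1]12C[C@H:6]1[C:3](Br)=[N:9][O:4]2`, in which this five-membered ring and the original three-membered ring are fused at the C1-C6 bond. In the product, C1 holds the methyl group, the methylene group, C6 and O4. C6 holds its hydrogen atom, the methylene group, C1 and C3. The bromine atom stays on C3, which now stands between C6 and N9, and N9 links C3 to O4 within the ring.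

54 reactions that we have computed ourselves make up a card of this reaction's class: each, as drawn, a 1,3-dipolar cycloaddition of a nitrile oxide to an alkene, each with a path that joins its two ends; all of them pair a nitrile oxide with a cyclopropene. Energies are electronic energies at ωB97M-V/def2-TZVP//B3LYP-D3(BJ)/def2-SVP in the gas phase; a barrier counts from the separated molecules. On the card the middle eight tenths of the barriers run from 8.6 kcal/mol to 12.7 kcal/mol, around a median of 9.7 kcal/mol. As an estimate for a member left out, the median of the others has a mean absolute error of 1.4 kcal/mol; for 70% of the members it lies within two kcal/mol. For this reaction the estimate, the median of the other members, is 9.7 kcal/mol. The barrier from the calculation itself is 7.6 kcal/mol. Among the card's barriers this one lies under the lower end of the span that holds eight of ten. The estimate missed by 2.1 kcal/mol, too high; that is larger than the card's mean error of 1.4 kcal/mol. At the saddle point, C3-C6 measures 2.26 Å to 2.31 Å in eight of ten of the card's reactions, 2.28 Å by the card's estimate and 2.34 Å in the calculation; O4-C1 measures 2.35 Å to 2.52 Å in eight of ten of the card's reactions, 2.43 Å by the card's estimate and 2.53 Å in the calculation. By how far its bonds have changed, this is an early transition state.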